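Notes to self on the nitrone plus trifluoropropyne case. Start with what sits on the reacting atoms. The nitrone is `COc1ccc(/[CH:9]=[N+:2](/C)[O-:4])cc1`: C9 carries one hydrogen and the para-methoxyphenyl ring, N2 carries a methyl group and the formal positive charge, O4 carries the formal negative charge. The alkyne is `FC(F)(F)[C:5]#[CH:6]`: C5 bears the trifluoromethyl group, C6 bears only a hydrogen. The three atoms C9, N2, O4 and the two alkyne carbons make up the ring to be closed, and at the transition state the reacting atoms form a ring of five atoms on either path.

The fork is only a matter of which alkyne carbon meets which nitrone end. On the substituted carbon at oxygen path, C9-C6 forms and O4-C5 forms, giving `COc1ccc([C@H:9]2[N:2](C)[O:4][C:5](C(F)(F)F)=[CH:6]2)cc1`, with the trifluoromethyl group next to the ring oxygen. On the substituted carbon at carbon path, C9-C5 forms and O4-C6 forms, giving `COc1ccc([C@H:9]2[N:2](C)[O:4][CH:6]=[C:5]2C(F)(F)F)cc1`, with the trifluoromethyl group next to the carbon that holds the aryl ring. In both products C9-N2 drops to a single bond, and the former triple bond is drawn as a double bond.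

What would one say from the drawings alone? The forecaster reasoned that the filled orbital of the nitrone would pair with the empty orbital of the alkyne. It reasoned that the trifluoromethyl group would polarise the triple bond and put the larger accepting lobe on C6. The forecaster thought that C9 would reach for that site, which would leave O4 to close onto C5, though this probably has the polarity backwards, since the nucleophilic end of a nitrone is the oxygen. The forecaster argued that the other orientation would put the aryl and trifluoromethyl groups on neighbouring ring atoms, and that they would get in each other's way as the new bond shortens. The forecaster expected that the substituted carbon at oxygen path would have the lower barrier, with a clear gap and no near tie.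

Convention for everything below: barriers are counted from the separated molecules; unless something else is named they are given in electronic energy, in the gas phase, at ωB97M-V/def2-TZVP//B3LYP-D3(BJ)/def2-SVP. On the ordering of the two barriers, the blind forecast that the substituted carbon at oxygen path would have the lower barrier does not hold: the barrier in electronic energy above the separated molecules at ωB97M-V/def2-TZVP//B3LYP-D3(BJ)/def2-SVP in the gas phase on the substituted carbon at carbon path, 9.2 kcal/mol, is lower than that on the substituted carbon at oxygen path, 10.7 kcal/mol. The blind forecast of 2.5 kcal/mol for the gap by which the substituted carbon at oxygen path would lie below the other, both barriers taken in electronic energy above the separated molecules at ωB97M-V/def2-TZVP//B3LYP-D3(BJ)/def2-SVP in the gas phase, came out 4.0 kcal/mol too large.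

Now the verdict as the calculation has it: the substituted carbon at carbon path is favoured over the substituted carbon at oxygen path, of the paths computed. For the size of the gap, the barrier in electronic energy above the separated molecules at ωB97M-V/def2-TZVP//B3LYP-D3(BJ)/def2-SVP in the gas phase of the substituted carbon at oxygen path lies 1.5 kcal/mol above that of the substituted carbon at carbon path.

Next question: what do the two saddle points look like? One definition to keep in mind: bond orders are Wiberg bond orders in the IAO basis, at B3LYP-D3(BJ)/def2-SVP. On the oxygen path, C9-C6 has made 33% of its change in bond order at the transition state of the substituted carbon at oxygen path, and O4-C5 has made 32% of its change in bond order. On the carbon path, C9-C5 has made 27% of its change in bond order at the transition state of the substituted carbon at carbon path, and O4-C6 has made 34% of its change in bond order. Setting the averages side by side, the mean share of their change in bond order that the two forming bonds have made at the transition state of the substituted carbon at carbon path, 31%, and that at the transition state of the substituted carbon at oxygen path, 33%, are about the same. As to position along the path, the transition state is early in both paths. How evenly the bond changes go is a separate question: the synchronicity at the transition state of the substituted carbon at oxygen path, 0.99, is larger than that at the transition state of the substituted carbon at carbon path, 0.89.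

Then the product side, worth noting for the two ring isomers: the reaction energy in electronic energy between the separate, relaxed molecules of the two sides at ωB97M-V/def2-TZVP//B3LYP-D3(BJ)/def2-SVP in the gas phase on the substituted carbon at carbon path, -54.0 kcal/mol, is lower than that on the substituted carbon at oxygen path, -49.9 kcal/mol.

Final check, at the level of the geometries themselves: the barrier in electronic energy above the separated molecules at B3LYP-D3(BJ)/def2-SVP in the gas phase on the substituted carbon at carbon path, 4.6 kcal/mol, is lower than that on the substituted carbon at oxygen path, 6.6 kcal/mol.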